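The forecaster thought at once of the five-membered ring in this step. The step is drawn as `O=[c:3]1[o:2][c:8](-c2cccc(-c3cccc(C(F)(F)F)c3)c2)[n:6][s:1]1>>O=[C:3]=[O:2].FC(F)(F)c1cccc(-c2cccc([C:8]#[N+:6][S-:1])c2)c1`.

The step drawn here, read from left to right, is a loss of carbon dioxide from a 1,3,4-oxathiazol-2-one to a nitrile sulfide.

What can be read off the drawing? The ring runs from S1 to C3, on to O2, C8 and N6, and back to S1. C3 also carries a carbonyl oxygen, and C8 carries the biaryl group, with the trifluoromethyl group on its remote ring. Two bonds break, C8-O2 and S1-C3. C3 leaves with both of its oxygens as carbon dioxide, and C8, N6 and S1 remain joined as the nitrile sulfide.

What should the barrier depend on? The forecaster expected carbon dioxide to be a very stable molecule to form, but it reasoned that the nitrile sulfide would be a high-energy dipole. The biaryl group should delocalize the partial charge developing at C8 and offer the transition state some stabilization, and the distant trifluoromethyl group should temper this only slightly. The forecaster inferred its figure for the barrier from these effects.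

How should the two bonds differ? The forecaster reasoned that C8-O2 would be the stronger, shorter bond and would break less far at the transition state. It reasoned that S1-C3 would be the longer, weaker bond and would stretch more, because sulfur should readily accept negative charge as the dipole took shape.

Where on the path should the saddle point lie? The forecaster pictured both bonds clearly lengthened, with the fragments not yet separated and the dipole not yet linear. It concluded that the transition state would be central.

How high is the climb in the calculation? Unless something else is named, an energy here is an electronic energy at ωB97M-V/def2-TZVP on geometries from B3LYP-D3(BJ)/def2-SVP in the gas phase, and a barrier is counted from the reactant at its lowest located minimum. Across the whole step the calculation gives a reaction energy of 22.1 kcal/mol in electronic energy between the separate, relaxed molecules of the two sides at ωB97M-V/def2-TZVP//B3LYP-D3(BJ)/def2-SVP in the gas phase. Keeping the structures of the saddle point and of the minima on both sides as B3LYP-D3(BJ)/def2-SVP gave them, the barrier in electronic energy above the reactant at its lowest located minimum in the gas phase is 33.9 kcal/mol at B3LYP-D3(BJ)/def2-SVP, 41.4 kcal/mol at M06-2X/6-31G(d), 40.9 kcal/mol at PBE0-D3(BJ)/def2-TZVP, 38.1 kcal/mol at ωB97X-D/6-311+G(d,p) and 41.5 kcal/mol at ωB97M-V/def2-TZVP. The blind forecast of 33.0 kcal/mol for the barrier in electronic energy above the reactant at its lowest located minimum at ωB97M-V/def2-TZVP//B3LYP-D3(BJ)/def2-SVP in the gas phase was 8.5 kcal/mol too low.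

What does a surrounding continuum do to this climb? Going from the gas phase to the SMD (solvation model based on density) continuum model of acetonitrile at B3LYP-D3(BJ)/def2-SVP, in electronic energy, lowers the barrier, counted from the reactant at its lowest located minimum, by 1.6 kcal/mol, while going from the gas phase to the SMD (solvation model based on density) continuum model of toluene at B3LYP-D3(BJ)/def2-SVP, in electronic energy, moves the barrier, counted from the reactant at its lowest located minimum, by 0.9 kcal/mol, which counts as about the same.

Now the carbon-oxygen bond of the ring. The optimised path starts with C8-O2 at 1.37 Å at the reactant end of the path and reaches C8-O2 at 2.05 Å at the transition state. The forecast of 1.95 Å for C8-O2 was 0.10 Å too short, which counts as a hit.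

The sulfur-carbon bond comes next. Its path starts with S1-C3 at 1.79 Å at the reactant end of the path and reaches S1-C3 at 2.19 Å at the transition state. The forecast of 2.35 Å for S1-C3 was 0.16 Å too long.

How does the path run? The path runs in one stage.

How far has each bond come at the saddle point? The bond orders are of Wiberg's kind, in the IAO basis and the charges are IAO charges, at B3LYP-D3(BJ)/def2-SVP. The two breaking bonds stand at C8-O2 with a bond order of 0.27 at the transition state and S1-C3 with a bond order of 0.52. Inside the two departing fragments the structure shows C8-N6 with a bond order of 2.22 and C3-O2 with a bond order of 1.54. C8-O2 has made 74% of its change in bond order, and S1-C3 has made 50% of its change in bond order. The forecast that C8-O2 would break less far and S1-C3 would stretch more does not hold. On average the two breaking bonds stand at 62% of their change in bond order. The blind forecast that the transition state would be central does not hold: the transition state is late.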